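`C[C@H:1]1[C:4](=O)[NH:7][C@@H:8]1O`

A: Start with the ring in which the bonds change: C1, C4, N7 and C8. In the reactant `C[C@H:1]1[C:4](=O)[NH:7][C@@H:8]1O` these four atoms are joined one to the next, with a methyl group on C1, a carbonyl oxygen on C4, a hydrogen on N7 and a hydroxyl group on C8.

B: And the products are `C/[CH:1]=[CH:8]/O` and `O=[C:4]=[NH:7]`. Which ring bonds go?

A: C1-C4 breaks and C8-N7 breaks. These two lie opposite each other, so the molecule falls into two fragments. The other two stay: C8-C1 rises to a double bond in the enol, and N7-C4 rises to a double bond in the second fragment. At the saddle point the reacting atoms form a ring of four atoms.

B: Then the step itself is clear from the drawings. What is open is the height of the barrier, and how much that number moves when the level is changed. How were the structures obtained?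

A: The saddle point and the minima on both sides were optimised once; every other level is a single point on those structures. As for conventions, the level is B3LYP-D3(BJ)/def2-SVP in the gas phase and the energies are given in electronic energy, unless something else is named; a barrier is counted from the minimum at the reactant end of the path.

B: Give me the shifts, then the barriers. What happens on going to the first of the other levels?

A: The calculation gives this much: in electronic energy in the gas phase, the change from B3LYP-D3(BJ)/def2-SVP to M06-2X/def2-TZVP//B3LYP-D3(BJ)/def2-SVP raises the barrier, counted from the minimum at the reactant end of the path, by 3.8 kcal/mol.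

B: And for the remaining level?

A: There, in electronic energy in the gas phase, the change from B3LYP-D3(BJ)/def2-SVP to ωB97M-V/def2-TZVP//B3LYP-D3(BJ)/def2-SVP raises the barrier, counted from the minimum at the reactant end of the path, by 3.7 kcal/mol.

B: Now the barriers themselves, in the same order of levels.

A: By the calculation, the barrier in electronic energy above the minimum at the reactant end of the path in the gas phase, always with the saddle point and the minima on both sides as optimised at B3LYP-D3(BJ)/def2-SVP, comes to 40.6 kcal/mol at B3LYP-D3(BJ)/def2-SVP, 44.3 kcal/mol at M06-2X/def2-TZVP and 44.3 kcal/mol at ωB97M-V/def2-TZVP.

B: How do the two ends of the path compare in energy? Begin with the level of the optimisation.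

A: The calculation gives a 9.6 kcal/mol reaction energy in electronic energy between the minima at the two ends of the path at B3LYP-D3(BJ)/def2-SVP in the gas phase.

B: And the two single-point levels?

A: For these the calculation gives a 10.2 kcal/mol reaction energy in electronic energy between the minima at the two ends of the path at M06-2X/def2-TZVP//B3LYP-D3(BJ)/def2-SVP in the gas phase and an 11.8 kcal/mol reaction energy in electronic energy between the minima at the two ends of the path at ωB97M-V/def2-TZVP//B3LYP-D3(BJ)/def2-SVP in the gas phase.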